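The reactant `[O:4]=[C:2]1[CH2:7][N:5]=[CH:9][NH:3]1` is a ring of five atoms. C2 is the carbonyl carbon and carries O4. One ring neighbour of C2 is N3, which bears a hydrogen; the other is C7, a methylene group. C7 is joined to N5, N5 is drawn with a double bond to C9, and C9 carries one hydrogen and closes the ring at N3.

Which bonds must go? The products are `[C-:2]#[O+:4]` and the open chain `[H]/[N:3]=[CH:9]/[N:5]=[CH2:7]`. C2-C7 breaks and C2-N3 breaks, so C2 leaves with O4, and C2-O4 rises to a triple bond. In the chain that remains, C7-N5 rises to a double bond, N5-C9 drops to a single bond, and C9-N3 rises to a double bond. The whole change, with labels, is `[O:4]=[C:2]1[NH:3][CH:9]=[N:5][CH2:7]1>>[H]/[N:3]=[CH:9]/[N:5]=[CH2:7].[O+:4]#[C-:2]`.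

What would one expect from the structures alone? The forecaster reasoned that the electrons of the two breaking bonds could flow into the new double bonds while the old one shifts, so that no intermediate would be needed and the path would run in a single stage. The forecaster held that C2-N3 would be strengthened by donation from the nitrogen lone pair into the carbonyl group. C2-C7 was thought to have no such support, and it was therefore expected to change before C2-N3. The forecaster argued that breaking two strong bonds should cost a great deal, and that the gain from the two products would arrive after the saddle point. The transition state was therefore expected to be late.

Two conventions are needed for the walk along the path. On energies, barriers are counted from the minimum at the reactant end of the path; unless something else is named they are given in electronic energy, in the gas phase, at B3LYP-D3(BJ)/def2-SVP. On the bonds, by bond order is meant the Wiberg bond order in the IAO basis.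

Where do the two bonds at C2 stand near the reactant end of the path? The calculation finds that 2% into the stretch of the path in which the bonds change, the electronic energy at B3LYP-D3(BJ)/def2-SVP in the gas phase stands at 11.7 kcal/mol above the minimum at the reactant end of the path; C2-C7 is 1.68 Å long (bond order 0.88), C2-N3 is 1.46 Å long (1.06).

The next thing to look at is the same pair of bonds close to the top of the profile. There, 49% into that stretch the energy stands at 59.8 kcal/mol; C2-C7 is 2.13 Å long (bond order 0.40), C2-N3 is 1.99 Å long (0.47).

Where is the top itself? According to the calculation, the transition state lies at 53% of the stretch of the path in which the bonds change. As to its position, the blind forecast that the transition state would be late holds: judged by how far the bond changes have come, the transition state is late.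

Do the two bonds at C2 go one after the other? The calculation finds that C2-C7 is half changed at 44% of the stretch of the path in which the bonds change, and that C2-N3 is half changed at 42% of that stretch. At the saddle point, C2-N3 and C2-C7 are about equally far along at the transition state. On the sequence, the blind forecast that C2-C7 would change before C2-N3 along the path stays open: the calculation does not settle it.

Does the path contain any pause on the way? On its shape, the forecast that the path would run in one stage holds: along the path the bonds change in one stage.

How high is the climb? The calculation gives a barrier of 60.1 kcal/mol in electronic energy above the minimum at the reactant end of the path at B3LYP-D3(BJ)/def2-SVP in the gas phase. Energies recomputed on the same geometries give a barrier of 60.6 kcal/mol in electronic energy above the minimum at the reactant end of the path at ωB97M-V/def2-TZVP//B3LYP-D3(BJ)/def2-SVP in the gas phase. On the height, the blind forecast of 49.0 kcal/mol for the barrier in electronic energy above the minimum at the reactant end of the path at B3LYP-D3(BJ)/def2-SVP in the gas phase came out 11.1 kcal/mol too low.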